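`CC(=O)[N-:7][N+:9](C)=[CH2:6].C[CH:2]=[CH2:1]`

On seeing the two structures, the forecaster thought of a cycloaddition in which a three-atom unit of one molecule adds across the double bond of the other. The drawing makes the inventory plain, and partner A is `C=[N+](C)[N-]C(C)=O`, which bears C6, N7 and N9, and partner B is `C=CC`, which bears C1 and C2. In partner A the negatively charged N7 bears an acetyl group, the positively charged N9 bears a methyl group, and C6 is a terminal methylene carbon. In partner B the methyl group stands on C2, while C1 is the unsubstituted end of the alkene. In the product, `CC(=O)[N:7]1[CH2:1][C@H:2](C)[CH2:6][N:9]1C`, C6-C2 and N7-C1 are new bonds, and the ring that they close has five members.

The forecaster reasoned that the acetyl group on N7 would pull electron density from the anionic end and so leave partner A a somewhat tamer reagent. It thought that the alkene, with only a weakly donating methyl group, would bring no activation of its own. With neither partner strongly polarised, the forecaster expected a moderate frontier orbital gap and a barrier in the middle range for additions to simple alkenes. It reasoned that counting from the complex should make the number come out a little greater than counting from the free molecules would.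

For the geometry, the forecaster took the carbon end of the three-atom unit to be the softer one and mistook it for the more nucleophilic one, which in an azomethine imine such as partner A is the terminal nitrogen N7, and so argued that the carbon end should tend to run ahead. It also expected the methyl group on C2 to hamper that approach and to stretch the carbon-carbon contact somewhat, whereas the nitrogen end would meet an open terminal carbon. The two effects were expected to cancel in part, so that the two forming bonds should come out close in length, with the carbon-carbon distance the slightly shorter one. From such distances, and from double bonds that it pictured as only partly reorganised, the forecaster concluded that the saddle point would lie midway along the path.

The calculation treats the exo approach, and the path has a single stage. The optimised saddle point has C6-C2 at 2.25 Å at the transition state, against C6-C2 at 1.54 Å at the product end of the path. The blind forecast of 2.25 Å for C6-C2 at the transition state was exactly right, which counts as a hit. The nitrogen end of partner A stands opposite the open end of the alkene, with N7-C1 at 2.29 Å, and this contact ends as N7-C1 at 1.47 Å at the product end of the path. On this second distance, the blind forecast of 2.32 Å for N7-C1 at the transition state was 0.03 Å too long, which counts as a hit.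

How much bonding do these distances carry? For what comes next, charges are IAO charges and bond orders are Wiberg bond orders in the IAO basis, at B3LYP-D3(BJ)/def2-SVP. The analysis shows C6-C2 with a bond order of 0.33 at the transition state and N7-C1 with a bond order of 0.28. The other two bonds that change appear as C6-N9 with a bond order of 1.41 and C2-C1 with a bond order of 1.58. Set against the whole change of each bond along the path, C6-C2 has made 34% of its change in bond order, and N7-C1 has made 28% of its change in bond order. In the computed measure over both contacts, on average the two forming bonds stand at 31% of their change in bond order, and the structure has a synchronicity of 0.91 at the transition state. As to the place of the saddle point on the path, the blind forecast that the transition state would be central does not hold: the saddle point is early.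

The charges tell how the electrons are shared between the two molecules. The anionic end of partner A carries -0.40 e on N7 at the reactant end of the path and -0.31 e on N7 at the transition state; its bonding partner in the alkene carries -0.31 e on C1 at the reactant end of the path and -0.24 e on C1 at the transition state. Over the whole molecules the analysis finds a net charge of 0.00 e on partner A at the transition state and a net charge of 0.00 e on partner B at the transition state.

The energies remain, and their convention is this: barriers are counted from the complex of the two partners; unless something else is named they are given in electronic energy, in the gas phase, at ωB97M-V/def2-TZVP//B3LYP-D3(BJ)/def2-SVP. Ring closure comes with a reaction energy of -44.8 kcal/mol in electronic energy between the minima at the two ends of the path at ωB97M-V/def2-TZVP//B3LYP-D3(BJ)/def2-SVP in the gas phase. The climb to the saddle point comes out as a barrier of 13.2 kcal/mol in electronic energy above the complex of the two partners at ωB97M-V/def2-TZVP//B3LYP-D3(BJ)/def2-SVP in the gas phase. The blind forecast of 20.0 kcal/mol for the barrier in electronic energy above the complex of the two partners at ωB97M-V/def2-TZVP//B3LYP-D3(BJ)/def2-SVP in the gas phase was 6.8 kcal/mol too high.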